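`C[Si](C)(C)O[C:1](=[CH2:6])[CH2:9][Se@:7](C)=[O:4]`

Five atoms make up the ring in which the bonds change, namely C6, C1, C9, Se7 and O4, and the reaction as drawn is `C[Si](C)(C)O[C:1](=[CH2:6])[CH2:9][Se@:7](C)=[O:4]>>C[Si](C)(C)O[C:1]([CH2:6][O:4][Se:7]C)=[CH2:9]`. The reactant is an open-chain selenoxide. Its selenium atom, Se7, is drawn with a defined configuration and carries a methyl group, the oxygen O4 through a double bond, and the methylene carbon C9. C9 is joined to C1, the central carbon of the three-carbon allyl unit, and C1 is joined by a double bond to the terminal methylene carbon C6. A trimethylsilyloxy group sits on C1, and C6 and C9 carry no substituent apart from their two hydrogens each. The C6-O4 bond forms, joining the terminal carbon to the oxygen on selenium, and the C9-Se7 bond breaks, detaching selenium from the carbon chain. The Se7-O4 bond drops to a single bond, the C6-C1 bond drops to a single bond, and the C1-C9 bond rises to a double bond. In the product, C6 bears O4, Se7 is held to the chain through O4 alone, and C9 is the new terminal methylene carbon. This reaction's class has a card (a summary in numbers, counted over reactions of one class), which rests on 33 reactions of our own computing; each is, as drawn, a [2,3]-sigmatropic rearrangement of an allylic sulfoxide or selenoxide (the Mislow-Evans type); these reactions all start from allyl methyl selenoxide, or an allyl methyl selenoxide with a group on the middle carbon or an (E) group on the far end carbon of the allyl part. Energies are electronic energies at ωB97M-V/def2-TZVP//B3LYP-D3(BJ)/def2-SVP in the gas phase; a barrier counts from the minimum at the reactant end of the path. Eight of ten barriers of the card lie between 14.9 kcal/mol and 19.0 kcal/mol; the median is 16.5 kcal/mol. For a member left out, the estimate by the others' median lies 1.3 kcal/mol from its calculated barrier on the mean; it comes within two kcal/mol for 82% of the members. Without this reaction in the count the card's median, its estimate, is 16.5 kcal/mol. This reaction's barrier from the calculation itself is 20.5 kcal/mol. Among the card's barriers this one lies over the upper end of the span that holds eight of ten. The estimate stands 4.0 kcal/mol too low, which is larger than the 1.3 kcal/mol that the card errs by on the mean. At the saddle point, the card has C6-O4 between 2.06 Å and 2.15 Å in eight of ten reactions and estimates 2.12 Å; calculated: 2.13 Å; the card has C9-Se7 between 2.42 Å and 2.60 Å in eight of ten reactions and estimates 2.50 Å; calculated: 2.59 Å.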